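`N#Cc1cccc(/[C:7](=[CH:1]/[CH:3]=[CH2:4])[CH:5]=[CH2:6])c1>>N#Cc1cccc([C:7]2=[CH:5][CH2:6][CH2:4][CH:3]=[CH:1]2)c1`

`O=C(C(F)(F)F)/[C:7](=[CH:1]/[CH:3]=[CH2:4])[CH:5]=[CH2:6]>>O=C(C(F)(F)F)[C:7]1=[CH:5][CH2:6][CH2:4][CH:3]=[CH:1]1`

One class holds both reactions shown: taken from left to right as drawn, either one is a 6 pi electrocyclic ring closure.

The 3-cyanophenyl member and the trifluoroacetyl member have the same open carbon chain on the left-hand side, C4-C3-C1-C7-C5-C6, with double bonds at C4-C3, C1-C7 and C5-C6. C4 and C6 are the two methylene ends of that chain. The right-hand side of each member is a carbon ring of six atoms with two double bonds in it. The one bond found on the right-hand side and missing on the left is C4-C6, a new bond that joins the two chain ends. Each of C3-C1 and C7-C5 rises to a double bond, and each of C4-C3, C1-C7 and C5-C6 drops to a single bond. No link between two atoms is lost outright.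

The one change from member to member is the group on C7. In the 3-cyanophenyl member, C7 carries a benzene ring through one ring carbon, with the cyano group meta to that link. In the trifluoroacetyl member, C7 carries a carbonyl carbon that bears the trifluoromethyl group. On both sides of both reactions the group sits directly on C7, an atom whose bonds change, two bonds from C6 and three from C4.

Reactants and products keep the structures optimised at B3LYP-D3(BJ)/def2-SVP, where their harmonic frequencies are computed as well; either member's reaction energy is a difference between the reactant and the product, each at its lowest located minimum: right-hand side less left-hand side; lower means further towards the negative; at 1.0 kcal/mol or less apart, two reaction energies are too close to call; the reaction energies compared come from the single level B3LYP-D3(BJ)/def2-SVP, for the gas phase; the conditions behind a free energy are an ideal gas at 1 atm for each molecule, and 298.15 K.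

Taken in electronic energy, the reaction energy is -18.8 kcal/mol in the 3-cyanophenyl member's case and -23.5 kcal/mol in the trifluoroacetyl member's, so that the trifluoroacetyl member lies 4.7 kcal/mol lower.

For the reaction energy in free energy the calculation returns -15.6 kcal/mol for the 3-cyanophenyl member and -19.9 kcal/mol for the trifluoroacetyl member; the difference comes to 4.3 kcal/mol, and the lower value belongs to the trifluoroacetyl member.

The difference, the trifluoroacetyl member's reaction energy less the 3-cyanophenyl member's, is what a formal exchange would cost or give: the trifluoroacetyl member's reaction forwards together with the 3-cyanophenyl member's backwards.

The 3-cyanophenyl member's reaction energy shifts by +3.2 kcal/mol between electronic energy and free energy; the trifluoroacetyl member's shifts by +3.6 kcal/mol; that takes the difference from -4.7 kcal/mol to -4.3 kcal/mol: a change of 0.4 kcal/mol.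

In this class, where 146 pairs of 97 reactions are counted, 0.2 kcal/mol is the median size of a difference's change, 3.2 kcal/mol that of a reaction energy's shift; in eight pairs out of ten the change is 0.7 kcal/mol or less; of 101 pairs with a lower member in electronic energy, that member is still the lower in free energy in 84, the other one in none, and the call is too close in 17; this pair is one of the pairs counted for the class.

If a further pair from the class is to be judged, the difference in free energy can be put equal to the one in electronic energy, a rule that is off by 0.7 kcal/mol or less eight times out of ten; of the 101 ranked pairs the ranking survives in 84; for a single reaction energy the median shift is 3.2 kcal/mol: at least twice a difference's 0.2 kcal/mol; the 0.7 kcal/mol reflects how the differences scatter, not how accurate the harmonic treatment is.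

For this pair the rule is off by 0.4 kcal/mol, a miss within the 0.7 kcal/mol that covers eight pairs in ten; and the trifluoroacetyl member keeps the lower reaction energy from electronic energy to free energy.

How often such an estimate holds was counted on some computed cases of the class; for further cases it may hold less often.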